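As drawn, `CO[C:6](=[CH2:5])[O:4][CH2:2]/[CH:9]=[CH:3]/c1ccc(Cl)cc1>>CO[C:6]([CH2:5][C@H:3](c1ccc(Cl)cc1)[CH:9]=[CH2:2])=[O:4]` puts a methoxy group on C6, which also holds the methylene end C5 by a double bond. O4 links C6 to the methylene carbon C2, C2 is joined to C9, and C9 is double-bonded to C3, which bears a ring with chlorine para to the chain.

Which bonds must change? C5-C3 forms and O4-C2 breaks. C6-O4 rises to a double bond, and so does C2-C9. C5-C6 drops to a single bond, and so does C9-C3. At the saddle point the reacting atoms form a ring of six atoms, a chair. The step drawn here, read from left to right, is a Claisen-type [3,3]-sigmatropic rearrangement of an allyl vinyl or allyl aryl ether, sulfide or amine.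

What should the structures lead one to expect? The forecaster reasoned that the methoxy group on C6 should ease the step because it should support the positive character developing at C6. The forecaster thought that the aryl group on C3 would give up some conjugation and would also support the character developing at C3, and it judged that these effects would roughly cancel. The forecaster concluded that the barrier should lie somewhat under that of an unsubstituted allyl vinyl ether. The new ester carbonyl was expected to release much energy. The forecaster reasoned that lost styrene-type conjugation and the terminal alkene would offset part of this, and it expected a clearly downhill step.

How high is the climb? The level is ωB97M-V/def2-TZVP//B3LYP-D3(BJ)/def2-SVP in the gas phase, the energies are given in electronic energy and a barrier is counted from the reactant at its lowest located minimum, unless something else is named. The calculation arrives at a barrier that comes to 24.5 kcal/mol in electronic energy above the reactant at its lowest located minimum at ωB97M-V/def2-TZVP//B3LYP-D3(BJ)/def2-SVP in the gas phase. On the height of this climb, the blind forecast of 27.0 kcal/mol for the barrier in electronic energy above the reactant at its lowest located minimum at ωB97M-V/def2-TZVP//B3LYP-D3(BJ)/def2-SVP in the gas phase lies 2.5 kcal/mol over the calculated value.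

Which kind of energy is meant? The first correction brings a barrier that comes to 23.0 kcal/mol in electronic energy with zero-point energy above the reactant at its lowest located minimum at ωB97M-V/def2-TZVP//B3LYP-D3(BJ)/def2-SVP in the gas phase. The next one brings a barrier that comes to 22.8 kcal/mol in enthalpy above the reactant at its lowest located minimum at ωB97M-V/def2-TZVP//B3LYP-D3(BJ)/def2-SVP in the gas phase. The free energy of activation is the difference in Gibbs free energy between the saddle point and the reactant, the quantity that enters the rate of a step. For this quantity the computed value is a barrier that comes to 23.9 kcal/mol in free energy (harmonic, 1 atm) above the reactant at its lowest located minimum at ωB97M-V/def2-TZVP//B3LYP-D3(BJ)/def2-SVP in the gas phase. Going from electronic energy to free energy (harmonic, 1 atm) at B3LYP-D3(BJ)/def2-SVP in the gas phase moves the barrier, counted from the reactant at its lowest located minimum, by 0.6 kcal/mol: the two values count as about the same. The treatment of low modes leads to a barrier that comes to 23.5 kcal/mol in free energy (low modes after Grimme, 1 atm) above the reactant at its lowest located minimum at ωB97M-V/def2-TZVP//B3LYP-D3(BJ)/def2-SVP in the gas phase. A change of standard state brings a barrier that comes to 23.9 kcal/mol in free energy (harmonic, 1 M) above the reactant at its lowest located minimum at ωB97M-V/def2-TZVP//B3LYP-D3(BJ)/def2-SVP in the gas phase and a barrier that comes to 23.5 kcal/mol in free energy (low modes after Grimme, 1 M) above the reactant at its lowest located minimum at ωB97M-V/def2-TZVP//B3LYP-D3(BJ)/def2-SVP in the gas phase.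

From where is the climb counted? So far the count has started at the reactant's lowest minimum. The path itself begins at a minimum of its own. From that end the computed path has a barrier that comes to 21.4 kcal/mol in electronic energy above the minimum at the reactant end of the path at ωB97M-V/def2-TZVP//B3LYP-D3(BJ)/def2-SVP in the gas phase.

Where does the step lead? The step ends with a reaction energy that comes to -34.0 kcal/mol in electronic energy between the reactant and the product, each at its lowest located minimum at ωB97M-V/def2-TZVP//B3LYP-D3(BJ)/def2-SVP in the gas phase. The blind forecast of -20.0 kcal/mol for the reaction energy in electronic energy between the reactant and the product, each at its lowest located minimum at ωB97M-V/def2-TZVP//B3LYP-D3(BJ)/def2-SVP in the gas phase lies 14.0 kcal/mol over the calculated value. The path shows a reaction energy that comes to -35.5 kcal/mol in electronic energy between the minima at the two ends of the path at ωB97M-V/def2-TZVP//B3LYP-D3(BJ)/def2-SVP in the gas phase. The same path also shows a reaction energy that comes to -33.0 kcal/mol in electronic energy between the minima at the two ends of the path at B3LYP-D3(BJ)/def2-SVP in the gas phase.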